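We put the step on the board: `C1C(NC(=O)c2n(c3c(c2)ccc[n:2]3)-c2cc(F)c(Cl)c(F)c2)CC1.[Br:4][CH2:3]C=C>>c1(cc(-n2c3c(cc2C(NC2CCC2)=O)ccc[n+:2]3[CH2:3]C=C)cc(F)c1Cl)F.[Br-:4]`. N2 is a nitrogen of the six-membered ring, and in the reactant it bears no substituent. One ring neighbour of N2 is a carbon with one hydrogen. The other is a fusion carbon, bonded in turn to the nitrogen of the five-membered ring, and that nitrogen carries the aryl ring with two fluorines and one chlorine. In the allyl bromide, C3 is a methylene carbon between the vinyl group and Br4. Between the two sides of the equation the N2-C3 bond forms and the C3-Br4 bond breaks. In the products N2 carries a formal positive charge, and Br4 stands alone as bromide.

The step is a halide displacement at carbon by a pyridine-type ring nitrogen.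

How high is the saddle point of this step? And when we quote a barrier, which kind of energy do we mean, and where do we put the zero? We fix our convention: barriers count from the isolated molecules, in gas-phase electronic energy, if nothing else is said. OrbMol v2 (a neural network potential) provided both energies and geometries.

For our step the calculation shows a 27.7 kcal/mol barrier, in electronic energy, above the isolated molecules. The path began from one starting conformer.

Now we change the kind of energy. In the treatment of low modes after Grimme, the entropy of each vibration lies between that of a harmonic oscillator and that of a free rotor, and the softer the vibration, the closer it comes to the rotor, while zero-point energy and enthalpy stay harmonic. The same saddle point then carries a 42.1 kcal/mol barrier, in free energy (1 atm, 298 K, Grimme's treatment of low modes), above the separate molecules. Put as a shift, in free energy, the barrier counted from the separated molecules lies 14.4 kcal/mol above its value in electronic energy.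

What about the zero? Two partners offer us a second place to put it. Back in electronic energy, the same saddle point shows a 34.5 kcal/mol barrier, in electronic energy, above the complex of the two partners. Set beside our opening number, the electronic barrier is 6.8 kcal/mol higher from the two partners' complex than from the separate molecules. The matching entry for the other kind of energy on our board is a 35.5 kcal/mol barrier, in free energy, above the complex of the two partners. The potential was fitted to ωB97M-V in def2-TZVPD.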